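`C[C@:1](c1cccc(C#N)c1)([CH2:3][CH:4]=[CH2:6])[CH:9]=[CH2:8]`

The ring of atoms in which the bonds change has six members: C1, C3, C4, C6, C8 and C9. The step as drawn is `C[C@:1](c1cccc(C#N)c1)([CH2:3][CH:4]=[CH2:6])[CH:9]=[CH2:8]>>C/[C:1](c1cccc(C#N)c1)=[CH:9]\[CH2:8][CH2:6][CH:4]=[CH2:3]`. In the reactant, C1 carries a methyl group, a benzene ring with a cyano group, and two arms. The arm through the methylene carbon C3 ends in the double bond between C4 and C6, while C9 is joined to C8 by a double bond. Five links of the ring are present in the reactant, and the open gap lies between C6 and C8. C6-C8 forms and C3-C1 breaks. In the same step, C4-C3 rises to a double bond and C1-C9 rises to a double bond, whereas C6-C4 drops to a single bond and C9-C8 drops to a single bond. The step drawn here, read from left to right, is a Cope rearrangement. At the saddle point, the six reacting atoms lie in a chair.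

How high is the barrier of this step? From which point is it counted, and what happens to the number when that point changes? What do other levels of theory give for the same structures, and what does a continuum solvent do to it? Where does the step end in energy?

For the numbers that follow, here the level is ωB97M-V/def2-TZVP//B3LYP-D3(BJ)/def2-SVP in the gas phase, energies are told in electronic energy and a barrier is measured from the reactant at its lowest located minimum, save where something else is named. The step has a barrier of 36.6 kcal/mol at ωB97M-V/def2-TZVP//B3LYP-D3(BJ)/def2-SVP in the gas phase, in electronic energy, above the reactant at its lowest located minimum. The minimum at the reactant end of the path is a starting point of its own. Counted from there, the climb comes out as a barrier of 33.9 kcal/mol at ωB97M-V/def2-TZVP//B3LYP-D3(BJ)/def2-SVP in the gas phase, in electronic energy, above the minimum at the reactant end of the path.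

Now the level of theory changes. Keeping the structures of the saddle point and of the minima on both sides as B3LYP-D3(BJ)/def2-SVP gave them, the barrier in electronic energy above the reactant at its lowest located minimum in the gas phase is 28.8 kcal/mol at B3LYP-D3(BJ)/def2-SVP, 28.3 kcal/mol at B3LYP-D3(BJ)/6-31G(d), 28.3 kcal/mol at B3LYP-D3(BJ)/def2-TZVP, 30.4 kcal/mol at PBE0-D3(BJ)/def2-TZVP and 36.6 kcal/mol at ωB97M-V/def2-TZVP. In a first comparison with the level of the geometries, from B3LYP-D3(BJ)/def2-SVP to B3LYP-D3(BJ)/6-31G(d)//B3LYP-D3(BJ)/def2-SVP the barrier, counted from the reactant at its lowest located minimum, moves by 0.5 kcal/mol: the two values count as about the same; both barriers are in electronic energy in the gas phase. In a second, from B3LYP-D3(BJ)/def2-SVP to B3LYP-D3(BJ)/def2-TZVP//B3LYP-D3(BJ)/def2-SVP the barrier, counted from the reactant at its lowest located minimum, moves by 0.5 kcal/mol: the two values count as about the same; both barriers are in electronic energy in the gas phase. In a third, from B3LYP-D3(BJ)/def2-SVP to PBE0-D3(BJ)/def2-TZVP//B3LYP-D3(BJ)/def2-SVP the barrier, counted from the reactant at its lowest located minimum, rises by 1.6 kcal/mol; both barriers are in electronic energy in the gas phase.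

The continuum solvents come last. For acetonitrile, going from the gas phase to a conductor-like polarizable continuum model of acetonitrile at B3LYP-D3(BJ)/def2-SVP, in electronic energy, moves the barrier, counted from the reactant at its lowest located minimum, by 0.5 kcal/mol: the two values count as about the same, and going from the gas phase to the SMD (solvation model based on density) continuum model of acetonitrile at B3LYP-D3(BJ)/def2-SVP, in electronic energy, moves the barrier, counted from the reactant at its lowest located minimum, by 0.9 kcal/mol: the two values count as about the same. For toluene, going from the gas phase to a conductor-like polarizable continuum model of toluene at B3LYP-D3(BJ)/def2-SVP, in electronic energy, moves the barrier, counted from the reactant at its lowest located minimum, by 0.3 kcal/mol: the two values count as about the same, and going from the gas phase to the SMD (solvation model based on density) continuum model of toluene at B3LYP-D3(BJ)/def2-SVP, in electronic energy, moves the barrier, counted from the reactant at its lowest located minimum, by 0.6 kcal/mol: the two values count as about the same.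

That leaves the end of the step, the open chain with its new double bonds. The step has a -8.5 kcal/mol reaction energy at B3LYP-D3(BJ)/def2-SVP in the gas phase, in electronic energy, between the minima at the two ends of the path. It also has a -6.0 kcal/mol reaction energy at ωB97M-V/def2-TZVP//B3LYP-D3(BJ)/def2-SVP in the gas phase, in electronic energy, between the minima at the two ends of the path.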